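`C/[CH:3]=[CH:7]\[C:5](=[O:4])[NH:2]N`

Two bonds carry this rearrangement: N2-C3 forms and N2-C5 breaks. The reactant `C/[CH:3]=[CH:7]\[C:5](=[O:4])[NH:2]N` holds N2 on the carbonyl carbon C5, which is joined through C7 to the alkene carbon C3. In the product `C[C@H:3]([CH:7]=[C:5]=[O:4])[NH:2]N` the same nitrogen, still bearing its amino group, stands on C3, and C7, C5 and O4 make up a cumulated chain. In the drawn structures C7-C3 drops to a single bond and C5-C7 rises to a double bond. The whole change is written as `C/[CH:3]=[CH:7]\[C:5](=[O:4])[NH:2]N>>C[C@H:3]([CH:7]=[C:5]=[O:4])[NH:2]N`. The reacting atoms N2, C3, C7 and C5 form a ring of four atoms at the transition state.

The drawing leaves several matters open. Where on the path does the transition state lie? How high is it? Do the making of one bond to nitrogen and the breaking of the other go in one motion or in sequence? Only the computed path can speak to these, and what it shows is what one model gives for one case.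

Two conventions are needed. For the energies, what follows is electronic energy at B3LYP-D3(BJ)/def2-SVP in the gas phase wherever nothing else is named, with each barrier counted from the minimum at the reactant end of the path. For the bonds, by bond order is meant the Wiberg bond order in the IAO basis.

The place to look at the top of the profile is the nitrogen and its two carbon partners, C3 and C5. In the calculation, at 26% of the stretch of the path in which the bonds change the electronic energy at B3LYP-D3(BJ)/def2-SVP in the gas phase is 56.2 kcal/mol above the minimum at the reactant end of the path, with N2-C3 at 1.95 Å (bond order 0.52), N2-C5 at 1.54 Å (0.83). This point is the saddle point itself: the transition state comes at 26% of the stretch of the path in which the bonds change. The optimised path has a barrier of 56.2 kcal/mol in electronic energy above the minimum at the reactant end of the path at B3LYP-D3(BJ)/def2-SVP in the gas phase. A single-point energy on the same geometries yields a barrier of 57.2 kcal/mol in electronic energy above the minimum at the reactant end of the path at ωB97M-V/def2-TZVP//B3LYP-D3(BJ)/def2-SVP in the gas phase.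

Beyond the saddle point the matter of interest is the old link of the nitrogen to the carbonyl carbon, and how the energy stands while that link is given up. Computed for a point toward the product end, at 74% of the stretch of the path in which the bonds change the electronic energy at B3LYP-D3(BJ)/def2-SVP in the gas phase is 36.7 kcal/mol above the minimum at the reactant end of the path, with N2-C3 at 1.51 Å (bond order 0.93), N2-C5 at 1.93 Å (0.38).

What remains is the shape of the profile between these two points, and whether anything is found there that rests as a minimum. On this the computed path is explicit: the path runs in two stages through a single transition state, with no minimum between them.

The question of sequence is settled by following both bond orders over the whole stretch, and the finding is that along the path N2-C3 changes before N2-C5.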